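`C/[CH:5]=[C:13](/[C:11](O)=C/O)[NH2:4]>>C[CH:5](/[C:11](O)=C/O)[C-:13]=[NH2+:4]` and `[O-][C:6](=[CH2:10])/[NH+:3]=[CH:14]\[CH3:9]>>O=[C:6]1[CH2:10][CH2:9][CH2:14][NH:3]1` are two computed reactions that share no molecule. Do their barriers stand in the same order, and at the same distance from one another, in free energy as in electronic energy?

The first reaction starts from `C/[CH:5]=[C:13](/[C:11](O)=C/O)[NH2:4]`, an uncharged open chain of five carbon atoms. C5 carries a methyl group and a hydrogen atom and is joined to C13 by a double bond. C13 bears the amino group with N4 and is also bonded to C11. C11 carries a hydroxyl group and is doubly bonded to the terminal carbon atom, which carries a further hydroxyl group; this enediol unit appears unchanged on both sides of the arrow. What changes is its point of attachment. C11-C13 breaks and C11-C5 forms: the enediol unit leaves C13 and arrives at C5. In the same step C13-C5 drops to a single bond and C13-N4 rises to a double bond. In the product `C[CH:5](/[C:11](O)=C/O)[C-:13]=[NH2+:4]`, C5 holds four single bonds, to the methyl group, to its hydrogen atom, to C11 and to C13. C13 keeps two neighbours, C5 and N4, and is drawn with a negative formal charge, while N4, still with its two hydrogen atoms, is drawn with a positive one. At the transition state three of the four named atoms, C5, C13 and C11, form a ring; N4 stands outside it, at the end of a bond that changes.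

The second reaction starts from `[O-][C:6](=[CH2:10])/[NH+:3]=[CH:14]\[CH3:9]`, an open chain drawn with a pair of formal charges. C10 is a terminal methylene carbon, doubly bonded to C6. C6 carries the oxygen atom with the negative formal charge and is bonded to N3. N3 has the positive formal charge and one hydrogen atom and is doubly bonded to C14. C14 carries a hydrogen atom and the methyl group of C9, and H9 is one of the hydrogen atoms of that methyl group. The two ends of the chain are C10 and C9. C10-C9 forms and closes the chain to a ring. C9-H9 breaks and C14-H9 forms: the hydrogen atom moves from the methyl carbon to the neighbouring carbon atom. C14-N3 drops to a single bond, and C10-C6 drops to a single bond. The product `O=[C:6]1[CH2:10][CH2:9][CH2:14][NH:3]1` is drawn free of formal charges, and its oxygen atom is now a carbonyl oxygen. It is a five-membered lactam, a ring of four carbon atoms and one nitrogen atom. At the transition state the reacting atoms form a ring of six atoms, H9 among them.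

Read side by side, each reaction begins with an open chain that holds nitrogen and oxygen, and in each a carbon-carbon bond forms while a carbon-carbon double bond is drawn single at the end. The differences in the drawings are several. The first reaction breaks a carbon-carbon bond and keeps the chain open; the second reaction breaks a carbon-hydrogen bond and ends in a ring. The first reaction goes from a structure free of formal charges to one with a charge pair; the second reaction goes the opposite way. One bond forms in the first reaction, two in the second. On hydrogen and on the count of molecules, one or more of the bonds that form or break in the second reaction end at a hydrogen atom, in the first reaction none does; both start from one molecule and end as one.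

Each barrier is counted from the minimum at the reactant end of the path; all stand at ωB97M-V/def2-TZVP on geometries from B3LYP-D3(BJ)/def2-SVP in the gas phase. Temperature 298.15 K; zero-point and thermal terms from the frequencies at B3LYP-D3(BJ)/def2-SVP. For the first reaction, in kcal/mol: 62.6 in electronic energy, 60.9 with zero-point energy, 60.7 as an enthalpy, 61.4 as a free energy (harmonic, 1 atm), 61.3 as a free energy (low modes after Grimme, 1 M). From electronic energy to free energy, the second reaction's barrier in kcal/mol reads 60.8, 57.7 (zero-point energy added), 57.0 (enthalpy), 58.8 (free energy, harmonic, 1 atm), 58.6 (free energy, low modes after Grimme, 1 M).

What does zero-point energy do to each barrier? In the calculation, adding zero-point energy moves the second reaction's barrier by -3.1 kcal/mol and the first reaction's by -1.7 kcal/mol: the second reaction's step is the lower by 1.4 kcal/mol. And the step from enthalpy to free energy? Here going from enthalpy to free energy (harmonic, 1 atm) moves the second reaction's barrier by +1.8 kcal/mol and the first reaction's by +0.7 kcal/mol: the second reaction's step is the higher by 1.1 kcal/mol. Where do the two zero-point steps lie among computed reactions of their own kinds? Among the 4,051 computed reactions from one molecule with no hydrogen among the atoms whose bonds form or break the zero-point step has a median of -1.8 kcal/mol and its first and last tenth at -3.3 kcal/mol and -0.8 kcal/mol: the first reaction's, -1.7 kcal/mol, lies between these two tenths. The second reaction's zero-point step, -3.1 kcal/mol, lies between the first and the last tenth of the 2,900 computed reactions from one molecule with a hydrogen among the atoms whose bonds form or break: median -3.7 kcal/mol, first and last tenth -5.5 kcal/mol and -2.6 kcal/mol. One change of the standard state remains on the way. From 1 atm to 1 M neither free-energy barrier moves: in each reaction one species becomes one saddle point. The opening question can now be taken up: the first reaction's barrier less the second's is +1.8 kcal/mol in electronic energy and +2.7 kcal/mol in free energy (low modes after Grimme, 1 M): the gap moves by less than 1.0 kcal/mol. How common is this ordering of the zero-point steps among such pairs? As in 81 of 100 pairs of this kind, the reaction with a hydrogen among the atoms whose bonds form or break has the lower zero-point step.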